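In `C1[N:3]([CH:4]=[O:9])[C@H:5]1[CH3:7]` a three-membered ring holds the nitrogen N3 and the carbon C5. N3 carries a formyl group, made of C4 and the oxygen O9. C5 carries a methyl group, whose carbon is C7 and one of whose hydrogens is H7. The product `C(/[N:3]=[CH:4]\[OH:9])[CH:5]=[CH2:7]` is an open chain.

Which bonds must change? The ring bond C5-N3 breaks. C7-H7 breaks as well, and O9-H7 forms, so the hydrogen moves from the methyl carbon to the formyl oxygen. C7-C5 rises to a double bond, N3-C4 rises to a double bond, and C4-O9 drops to a single bond. The atoms H7, C7, C5, N3, C4 and O9 make up a ring of six in the transition state.

What would one expect from the structures alone? The forecaster pictured the six atoms as one cyclic array through which the electrons would move, and it expected a single transition state with all bonds changing in one stage. The forecaster judged that hydrogen shifts of this sort should normally cost a great deal. It reasoned that the easily broken ring bond and the willing oxygen should bring the cost down. The forecaster thought that C5-N3 was the weakest bond of the set. It reasoned that stretching it would leave positive character on C5, and that this charge would make the methyl hydrogen acidic enough to leave. The ring bond should therefore be stretched while the hydrogen was still close to C7. The forecaster argued that the methyl group would have to reach the oxygen while the ring opens, so it expected the transition state to lie midway.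

Two conventions come in ahead of the numbers. For the energies, energies are given in electronic energy at B3LYP-D3(BJ)/def2-SVP in the gas phase, unless something else is named, and a barrier is counted from the minimum at the reactant end of the path. For the bonds, the bond orders are of Wiberg's kind, in the IAO basis and the charges are IAO charges.

Where is the top of the path, and where do the three bonds stand there? The place to look is H7 between its two partners, and the gap across the opening ring: at 66% of the stretch of the path in which the bonds change the electronic energy at B3LYP-D3(BJ)/def2-SVP in the gas phase is 33.9 kcal/mol above the minimum at the reactant end of the path, with O9-H7 at 1.38 Å (bond order 0.30), C7-H7 at 1.26 Å (0.55), C5-N3 at 2.09 Å (0.33). On that position, the blind forecast that the transition state would be central holds: judged by how far the bond changes have come, the transition state is central.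

How high is the climb? The calculation gives a barrier of 33.9 kcal/mol in electronic energy above the minimum at the reactant end of the path at B3LYP-D3(BJ)/def2-SVP in the gas phase. On the same geometries it gives a barrier of 36.7 kcal/mol in electronic energy above the minimum at the reactant end of the path at ωB97M-V/def2-TZVP//B3LYP-D3(BJ)/def2-SVP in the gas phase. As for the height, the blind forecast of 40.0 kcal/mol for the barrier in electronic energy above the minimum at the reactant end of the path at B3LYP-D3(BJ)/def2-SVP in the gas phase came out 6.1 kcal/mol too high.

Which of the changes has come furthest at the top? The calculation finds that at the transition state, C5-N3 is further along than O9-H7. Over the whole path the matter is another one: the blind forecast that C5-N3 would change before O9-H7 along the path only has the numbers leaning its way: they put C5-N3 ahead, though not by enough on every measure for a firm call.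

What remains beyond the top? The thing to look at near the product end is whether H7 has settled on O9 and how wide the former ring now stands: at 98% of the stretch of the path in which the bonds change the electronic energy at B3LYP-D3(BJ)/def2-SVP in the gas phase is 13.6 kcal/mol above the minimum at the reactant end of the path, with O9-H7 at 0.97 Å (bond order 0.76), C7-H7 at 1.80 Å (0.07), C5-N3 at 2.23 Å (0.05).

Does the path pause anywhere between its two ends? On this, the blind forecast that the path would run in one stage holds: along the path the bonds change in one stage.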